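`COC(=O)[c:7]1[n:9][n:1][n:2](-c2ccc(Cl)cc2)[n:3]1`

In the reactant, C7 carries the methyl ester group and N2 carries the chlorophenyl group. C7 and N2 are linked through N3 on one side and through N9 and N1 on the other. The reaction as drawn is `COC(=O)[c:7]1[n:9][n:1][n:2](-c2ccc(Cl)cc2)[n:3]1>>COC(=O)[C:7]#[N+:3][N-:2]c1ccc(Cl)cc1.[N:9]#[N:1]`. As drawn, from left to right, this step is a loss of dinitrogen from a 2,5-disubstituted tetrazole to a nitrile imine. The reactant is a five-membered ring of one carbon and four nitrogen atoms. Two bonds break, C7-N9 and N2-N1, and the atoms N9 and N1 depart as `[N:9]#[N:1]`, where N1-N9 is drawn as a triple bond. What remains is the open chain `COC(=O)[C:7]#[N+:3][N-:2]c1ccc(Cl)cc1`, with C7-N3 drawn as a triple bond, a positive formal charge on N3 and a negative one on N2.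

How high is the barrier of this step? Which figure belongs to each kind of energy, and which to each level of theory? Where does the path end, relative to its start?

Throughout, energies are given in electronic energy at ωB97M-V/def2-TZVP//B3LYP-D3(BJ)/def2-SVP in the gas phase, unless something else is named, and a barrier is counted from the reactant at its lowest located minimum. On that footing, this step has a barrier of 44.1 kcal/mol in electronic energy above the reactant at its lowest located minimum at ωB97M-V/def2-TZVP//B3LYP-D3(BJ)/def2-SVP in the gas phase.

The bare electronic energy is only the start of a ladder of energy kinds. With the zero-point term included, the step has a barrier of 40.3 kcal/mol in electronic energy with zero-point energy above the reactant at its lowest located minimum at ωB97M-V/def2-TZVP//B3LYP-D3(BJ)/def2-SVP in the gas phase. The next rung is the enthalpy. The enthalpy of activation is the enthalpy difference between the saddle point and the reactant, with the thermal terms of both included. For this step the calculation arrives at a barrier of 41.3 kcal/mol in enthalpy above the reactant at its lowest located minimum at ωB97M-V/def2-TZVP//B3LYP-D3(BJ)/def2-SVP in the gas phase. The free energy comes next, and it has two treatments of the low modes and two standard states. The harmonic treatment gives a barrier of 38.4 kcal/mol in free energy (harmonic, 1 atm) above the reactant at its lowest located minimum at ωB97M-V/def2-TZVP//B3LYP-D3(BJ)/def2-SVP in the gas phase. At the other standard state, the same treatment gives a barrier of 38.4 kcal/mol in free energy (harmonic, 1 M) above the reactant at its lowest located minimum at ωB97M-V/def2-TZVP//B3LYP-D3(BJ)/def2-SVP in the gas phase. The treatment of the low modes is the next choice, and it gives a barrier of 39.0 kcal/mol in free energy (low modes after Grimme, 1 atm) above the reactant at its lowest located minimum at ωB97M-V/def2-TZVP//B3LYP-D3(BJ)/def2-SVP in the gas phase. Its counterpart at the other standard state is a barrier of 39.0 kcal/mol in free energy (low modes after Grimme, 1 M) above the reactant at its lowest located minimum at ωB97M-V/def2-TZVP//B3LYP-D3(BJ)/def2-SVP in the gas phase.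

What happens when the structures stay as they are and only the level of the energy changes? In the calculation, keeping the structures of the saddle point and of the minima on both sides as B3LYP-D3(BJ)/def2-SVP gave them, the barrier in electronic energy above the reactant at its lowest located minimum in the gas phase is 35.2 kcal/mol at B3LYP-D3(BJ)/def2-SVP, 43.9 kcal/mol at PBE0-D3(BJ)/def2-SVP, 43.4 kcal/mol at ωB97X-D/6-311+G(d,p), 46.6 kcal/mol at ωB97X-D/def2-SVP and 44.1 kcal/mol at ωB97M-V/def2-TZVP. Each of these levels also has its own shift against the level of the geometries. For the first of them, going from B3LYP-D3(BJ)/def2-SVP to PBE0-D3(BJ)/def2-SVP//B3LYP-D3(BJ)/def2-SVP, in electronic energy in the gas phase, raises the barrier, counted from the reactant at its lowest located minimum, by 8.7 kcal/mol. For the second, going from B3LYP-D3(BJ)/def2-SVP to ωB97X-D/6-311+G(d,p)//B3LYP-D3(BJ)/def2-SVP, in electronic energy in the gas phase, raises the barrier, counted from the reactant at its lowest located minimum, by 8.2 kcal/mol. For the third, going from B3LYP-D3(BJ)/def2-SVP to ωB97X-D/def2-SVP//B3LYP-D3(BJ)/def2-SVP, in electronic energy in the gas phase, raises the barrier, counted from the reactant at its lowest located minimum, by 11.4 kcal/mol.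

The path has a reaction energy of 14.1 kcal/mol in electronic energy between the minima at the two ends of the path at B3LYP-D3(BJ)/def2-SVP in the gas phase. The step has a reaction energy of 17.0 kcal/mol in electronic energy between the minima at the two ends of the path at ωB97M-V/def2-TZVP//B3LYP-D3(BJ)/def2-SVP in the gas phase.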